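The forecaster could see the structures, the bonds that change, the level and the medium, but it could see no number of the calculation. The step as drawn is `[CH2:9]=[S+:2][O-:8].C[C:3](C)=[CH:7]C(F)F>>C[C:3]1(C)[O:8][S:2][CH2:9][C@@H:7]1C(F)F`. The step drawn here, read from left to right, is a 1,3-dipolar cycloaddition of a sulfine (a thiocarbonyl oxide) to an alkene. Partner A is `[CH2:9]=[S+:2][O-:8]`, which bears S2, O8 and C9, and partner B is `C[C:3](C)=[CH:7]C(F)F`, which bears C3 and C7. In partner A, C9 is a methylene carbon doubly bonded to S2, and S2 carries a formal positive charge and O8 a formal negative one. In partner B, the double bond joins C3, which bears two methyl groups, to C7, which bears a hydrogen and the difluoromethyl group. Two bonds form, C9-C7 and O8-C3, and the product is a five-membered ring of C3, O8, S2, C9 and C7. C9-S2 and C7-C3 each drop to a single bond in the drawing.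

What would the structures alone suggest about the lengths of the new bonds? The forecaster reasoned that the two methyl groups would make C3 the carbon best able to carry developing positive charge. The forecaster thought that the difluoromethyl group would withdraw electron density from C7 and leave C7 the more accessible end of the alkene. The forecaster judged C9 the electrophilic end of the dipole and O8 its nucleophilic, anion-like end. From there it reasoned that C9 should engage C7 ahead of the rest of the ring closure. Positive charge should then build on C3, where the methyl groups would support it. The bond from O8 to C3 should close later and more loosely. The forecaster expected the C9-C7 distance at the transition state to be distinctly shorter than the O8-C3 distance.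

The forecaster judged this alkene a mediocre partner for so small a sulfine, and it reasoned that the carbon with two methyl groups would add a further cost to the barrier. The forecaster guessed a definite figure for the barrier from these two points. The forecaster reasoned that the step would be strongly exothermic, with two pi bonds becoming two sigma bonds. The transition state should therefore lie on the early side, and both new bonds should still be long at that point.

Now the computed path. The path has a single stage, and its saddle point has a single imaginary frequency of 385i cm-1. Of the stretching of the two forming bonds in the imaginary mode, C9-C7 makes up 71%, and of the stretching of the two forming bonds in the imaginary mode, O8-C3 makes up 29%.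

How long are the two new contacts there? The optimised structure has C9-C7 measuring 2.21 Å at the transition state; the forecast of 2.15 Å for C9-C7 came out 0.06 Å too short, which counts as a hit. Across the oxygen side of the ring stands O8-C3 measuring 2.34 Å. The forecast of 2.50 Å for O8-C3 came out 0.16 Å too long. The path then arrives at C9-C7 measuring 1.54 Å at the product end of the path and O8-C3 measuring 1.43 Å.

For the bonding along the way, by bond order is meant the Wiberg bond order in the IAO basis, by charge the IAO charge, at B3LYP-D3(BJ)/def2-SVP. How far have the bonds come at the saddle point? The new contacts carry a C9-C7 bond order of 0.37 at the transition state and an O8-C3 bond order of 0.23. Alongside them stand a C9-S2 bond order of 1.37, a C7-C3 bond order of 1.48 and an S2-O8 bond order of 1.16. In terms of progress, C9-C7 has made 37% of its change in bond order, and O8-C3 has made 25% of its change in bond order. On average the two forming bonds stand at 31% of their change in bond order. On the position of the saddle point, the blind forecast that the transition state would be early holds: the saddle point is early.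

Between the two molecules, partner B has given up 0.11 e of charge at the transition state. For the frontier orbitals, the gap from the HOMO of partner B to the LUMO of partner A at B3LYP-D3(BJ)/def2-SVP, 5.0 eV, is smaller than the gap from the HOMO of partner A to the LUMO of partner B at B3LYP-D3(BJ)/def2-SVP, 7.0 eV.

The remaining question is the height of the climb. Barriers are counted from the separated molecules; unless something else is named they are given in electronic energy, in the gas phase, at ωB97M-V/def2-TZVP//B3LYP-D3(BJ)/def2-SVP. The drawn step as a whole comes with a reaction energy in electronic energy between the separate, relaxed molecules of the two sides at ωB97M-V/def2-TZVP//B3LYP-D3(BJ)/def2-SVP in the gas phase that comes to -39.1 kcal/mol. For the saddle point itself, the barrier in electronic energy above the separated molecules in the gas phase, always with the saddle point and the minima on both sides as optimised at B3LYP-D3(BJ)/def2-SVP, comes to 4.9 kcal/mol at B3LYP-D3(BJ)/def2-SVP, 9.3 kcal/mol at M06-2X/6-311+G(d,p), 7.7 kcal/mol at M06-2X/6-31G(d), 13.3 kcal/mol at PBE0-D3(BJ)/def2-TZVP and 16.1 kcal/mol at ωB97M-V/def2-TZVP. The blind forecast of 16.0 kcal/mol for the barrier in electronic energy above the separated molecules at ωB97M-V/def2-TZVP//B3LYP-D3(BJ)/def2-SVP in the gas phase came out 0.1 kcal/mol too low, which counts as a hit.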